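`CCOC(=O)[C@H:6]1[CH:2]=[N:8][CH2:9]1`

What does it do to this ring opening when the group on C6 changes from cyclobutyl to ethoxycarbonyl?

Let us start with the drawings. The two reactants are `CCOC(=O)[C@H]1C=NC1` and `C1=NC[C@H]1C1CCC1`. Each is a four-membered ring holding one nitrogen and one double bond. The labelled reaction of the first one is `CCOC(=O)[C@H:6]1[CH:2]=[N:8][CH2:9]1>>CCOC(=O)/[CH:6]=[CH:2]\[N:8]=[CH2:9]`, and the same labels serve for the second. The ring atoms are C6, C2, N8 and C9, with the double bond between C2 and N8. C6 carries the one difference: the ethoxycarbonyl member has an ester group there, and the cyclobutyl member has a saturated cyclobutyl group. C2 bears just a hydrogen, N8 bears no substituent, and C9 is a methylene end. C6-C9 breaks, C6-C2 rises to a double bond, N8-C9 rises to a double bond and C2-N8 drops to a single bond. The varied group therefore sits directly on an atom that loses a bond. Both members undergo these same four bond changes, ending in `C=N/C=C\C(=O)OCC` and `C=N/C=C\C1CCC1`.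

Here is what one would expect from these drawings alone, as a blind forecaster saw it. The forecaster reasoned that the nitrogen lone pair would push electron density toward C9 as C6-C9 stretched. The forecaster pictured C6 becoming electron rich, as part of a fragment spanning C6, C2 and N8. It argued that a group on C6 able to accept that density would stabilise the transition state directly. The ester group was expected to do this and also to conjugate with the new double bond between C6 and C2. The cyclobutyl group was expected to do neither to any significant degree. The forecaster concluded that the ethoxycarbonyl member should have the lower barrier, and it also guessed how wide the gap would be.

The level is ωB97M-V/def2-TZVP//B3LYP-D3(BJ)/def2-SVP in the gas phase and the energies are given in electronic energy, unless something else is named; a barrier is counted from the reactant at its lowest located minimum. The blind forecast that the ethoxycarbonyl member would have the lower barrier holds: the barrier in electronic energy above the reactant at its lowest located minimum at ωB97M-V/def2-TZVP//B3LYP-D3(BJ)/def2-SVP in the gas phase for the ethoxycarbonyl member, 35.9 kcal/mol, is lower than that for the cyclobutyl member, 39.7 kcal/mol. Concerning the gap itself, the blind forecast of 4.0 kcal/mol for the gap by which the ethoxycarbonyl member would lie below the other, both barriers taken in electronic energy above the reactant at its lowest located minimum at ωB97M-V/def2-TZVP//B3LYP-D3(BJ)/def2-SVP in the gas phase, came out 0.2 kcal/mol too large, which counts as a hit. In the calculation, the barrier in electronic energy above the reactant at its lowest located minimum at ωB97M-V/def2-TZVP//B3LYP-D3(BJ)/def2-SVP in the gas phase of the cyclobutyl member lies 3.8 kcal/mol above that of the ethoxycarbonyl member. For the method that supplied the geometries, the barrier in electronic energy above the reactant at its lowest located minimum at B3LYP-D3(BJ)/def2-SVP in the gas phase for the ethoxycarbonyl member, 31.6 kcal/mol, is lower than that for the cyclobutyl member, 36.5 kcal/mol.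

Next come the two transition states, and one convention belongs here: charges are IAO charges and bond orders are Wiberg bond orders in the IAO basis, at B3LYP-D3(BJ)/def2-SVP. The bond to ask about is the one on the carbon that bears the group, C6-C9. In the optimised structures, C6-C9 at the transition state of the ethoxycarbonyl member, 2.16 Å, and that bond at the transition state of the cyclobutyl member, 2.15 Å, are about the same. For the position of each saddle point along the path, the transition state is central in both members. Turning to where the step ends, the reaction energy in electronic energy between the separate, relaxed molecules of the two sides at ωB97M-V/def2-TZVP//B3LYP-D3(BJ)/def2-SVP in the gas phase for the ethoxycarbonyl member, -4.1 kcal/mol, and that for the cyclobutyl member, -4.9 kcal/mol, are about the same.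

Now the two ends of the breaking bond. C6 bears the varied group, and its charge is the next thing to read. At the saddle point, the charge on C6 at the transition state of the ethoxycarbonyl member, -0.24 e, is more negative than that at the transition state of the cyclobutyl member, -0.18 e. C9, the methylene end, stands across the breaking bond from it. There, the charge on C9 at the transition state of the cyclobutyl member, -0.11 e, is more negative than that at the transition state of the ethoxycarbonyl member, -0.07 e. Does the charge on C9 go along with the barrier in this pair? In this pair the lower barrier in electronic energy above the reactant at its lowest located minimum at ωB97M-V/def2-TZVP//B3LYP-D3(BJ)/def2-SVP in the gas phase goes with the less negative charge on C9 at the transition state.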